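The forecaster had the drawn structures, the list of bonds that change, the method and the medium. It had no energy, no distance and no bond order from any calculation. The starting material is `[H]/N=C\NCCC(O)O`, with labels `[H]/N=C\NC[CH2:2][CH:9](O)[OH:4]`. C9 is the end carbon of the chain. It carries two hydroxyl groups, one of them with O4, the hydrogen H9, and the methylene carbon C2. The amidine group sits at the other end, two atoms beyond C2.

The products are `[H]/[O+]=[C-:9]/[OH:4]` and `[H]/N=C\NC[CH3:2]`. To get there, C9-C2 breaks and C9-H9 breaks, while C2-H9 forms. The chain leaves with a methyl end, and C9 keeps only its two oxygen substituents. C9, C2 and H9 make up a three-membered ring of reacting atoms, and O4 stands outside it.

The forecaster reasoned that the step lacks a driving force, because the chain would win only one bond to hydrogen. It thought that the fragment left behind would be a divalent carbon helped only by the lone pairs on its two oxygens. The amidine was thought to be too remote to take part. The forecaster concluded that the cost in energy should push the transition state toward the product side. It pictured H9 crossing between two carbons that would be moving apart, with poor overlap at the bridging hydrogen, and it expected this to add to the cost. The forecaster judged that the barrier should lie among those of alkane extrusions that leave a carbene, above those of ordinary hydrogen shifts. For the geometry it expected a long C9-C2 gap and a clearly stretched C9-H9 bond.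

Now the optimised structures. The carbon-carbon bond starts with a C9-C2 distance of 1.54 Å at the reactant end of the path, and the saddle point has a C9-C2 distance of 2.33 Å at the transition state. The forecast of 2.25 Å for C9-C2 is 0.08 Å shorter than the calculated value and counts as a hit. The bond from C9 to the migrating hydrogen starts with a C9-H9 distance of 1.10 Å at the reactant end of the path and shows a C9-H9 distance of 1.16 Å at the transition state. On this length, the forecast of 1.35 Å for C9-H9 is 0.19 Å longer than the calculated value. The new contact is still open at that point, with a C2-H9 distance of 1.63 Å, against a C2-H9 distance of 1.10 Å at the product end of the path.

How far have the bonds come? A word on the bookkeeping: the charges are IAO charges and the bond orders are of Wiberg's kind, in the IAO basis, at B3LYP-D3(BJ)/def2-SVP. By that count C9-C2 has made 43% of its change in bond order at the transition state, and C9-H9 has made 22% of its change in bond order. For the forming bond, C2-H9 has made 20% of its change in bond order. Over all of them, the three forming and breaking bonds have made 28% of their change in bond order on average. As to where the saddle point lies on the path, the blind forecast that the transition state would be late does not hold: the transition state is early.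

The bond to oxygen outside the ring has a bond order of 1.19 for C9-O4 at the transition state. The charges can be followed on two atoms. C2 goes from a charge of -0.27 e on C2 at the reactant end of the path to a charge of -0.41 e on C2 at the transition state. H9 goes from a charge of 0.12 e on H9 at the reactant end of the path to a charge of 0.19 e on H9 at the transition state.

The vibration that carries the molecule over the top comes with a single imaginary frequency of 1159i cm-1, and in it C2-H9 makes up 88% of the stretching of the three forming and breaking bonds in the imaginary mode.

What remains is the height of the climb. The convention for the energies: barriers are counted from the minimum at the reactant end of the path; unless something else is named they are given in electronic energy, in the gas phase, at ωB97M-V/def2-TZVP//B3LYP-D3(BJ)/def2-SVP. For the products the calculation finds a reaction energy of 32.5 kcal/mol in electronic energy between the minima at the two ends of the path at ωB97M-V/def2-TZVP//B3LYP-D3(BJ)/def2-SVP in the gas phase. The fragmentation has a barrier of 82.2 kcal/mol in electronic energy above the minimum at the reactant end of the path at ωB97M-V/def2-TZVP//B3LYP-D3(BJ)/def2-SVP in the gas phase. Set against that, the blind forecast of 78.0 kcal/mol for the barrier in electronic energy above the minimum at the reactant end of the path at ωB97M-V/def2-TZVP//B3LYP-D3(BJ)/def2-SVP in the gas phase lies 4.2 kcal/mol under the calculated value.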